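`Br/[CH:1]=[CH:8]/[CH:7]=[CH2:9].N#CCOC(=O)[CH:2]=[CH2:3]>>N#CCOC(=O)[C@@H:2]1[C@H:1](Br)[CH:8]=[CH:7][CH2:9][CH2:3]1`

`C/[CH:1]=[CH:8]/[CH:7]=[CH2:9].N#CCOC(=O)[CH:2]=[CH2:3]>>C[C@@H:1]1[CH:8]=[CH:7][CH2:9][CH2:3][C@@H:2]1C(=O)OCC#N`

The two reactions shown share their class: either one, taken from left to right as drawn, is a Diels-Alder reaction.

Both reactions share one left-hand molecule, the ester `[CH2:3]=[CH:2]C(=O)OCC#N`, whose C3-C2 double bond carries the ester carbonyl on C2 and whose alcohol part ends in the cyano group. Beside it stands a four-carbon chain with the double bonds C8-C1 and C9-C7 and a methylene end at C9: `[CH2:9]=[CH:7]/[CH:8]=[CH:1]/Br` in the bromo member, `[CH2:9]=[CH:7]/[CH:8]=[CH:1]/C` in the methyl member. The right-hand side of each reaction is one molecule, `N#CCOC(=O)[C@H:2]1[CH2:3][CH2:9][CH:7]=[CH:8][C@H:1]1Br` in the bromo member and `C[C@@H:1]1[CH:8]=[CH:7][CH2:9][CH2:3][C@@H:2]1C(=O)OCC#N` in the methyl member, with a six-membered ring that runs through C1, C8, C7, C9, C3 and C2. C9-C3 forms and C1-C2 forms. C9-C7 drops to a single bond, C8-C1 drops to a single bond and C3-C2 drops to a single bond, while C7-C8 rises to a double bond. The one group changed is the substituent on C1: a bromine atom in the bromo member, a methyl group in the methyl member. On the left-hand side it sits directly on C1, the chain's other end, an atom whose bonds change. On the right-hand side it sits directly on C1 again, now a ring atom bonded to C2, which bears the ester group.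

The same structures, those optimised at B3LYP-D3(BJ)/def2-SVP, are used at both levels; both reaction energies are defined alike: the difference between the separate, relaxed molecules of the two sides, with the left-hand side subtracted; reaction energies are ranked with their signs, the more negative being the lower, and not ranked at 1.0 kcal/mol or less apart; gas phase and electronic energy are common to the four reaction energies.

At B3LYP-D3(BJ)/def2-SVP the bromo member shows a reaction energy of -49.0 kcal/mol, the methyl member one of -43.7 kcal/mol: the bromo member is lower in reaction energy by 5.3 kcal/mol.

The bromo member's reaction energy at B3LYP-D3(BJ)/def2-TZVP amounts to -41.2 kcal/mol, the methyl member's to -36.1 kcal/mol; the bromo member's reaction energy is the lower of the two, by 5.1 kcal/mol.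

The methyl member's reaction energy less the bromo member's equals the energy of an exchange on paper, in which the methyl member's reaction runs forwards and the bromo member's backwards.

As the level changes, the bromo member's reaction energy shifts by +7.8 kcal/mol, the methyl member's by +7.6 kcal/mol; that takes the difference from +5.3 kcal/mol to +5.1 kcal/mol: a change of 0.2 kcal/mol.

In this class, where 3,580 pairs of 3,825 reactions are counted, the median shift of a reaction energy is 7.7 kcal/mol in size, the median change of a difference 0.4 kcal/mol; eight in ten differences change by 0.9 kcal/mol or less; 2,304 pairs can be ranked at B3LYP-D3(BJ)/def2-SVP, and at B3LYP-D3(BJ)/def2-TZVP the ranking is unchanged in 2,049, reversed in 27 and lost, as too close, in 228; this pair is part of that count.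

For one more pair from the class, carry the difference at B3LYP-D3(BJ)/def2-SVP over unchanged; eight times out of ten the difference at B3LYP-D3(BJ)/def2-TZVP lies within 0.9 kcal/mol of that; of the 2,304 ranked pairs the ranking survives in 2,049; one reaction energy alone shifts by 7.7 kcal/mol in the median, at least double the 0.4 kcal/mol of a difference; the accuracy of either level is not what these counts test.

This pair: a change of 0.2 kcal/mol in the difference, within the 0.9 kcal/mol that covers eight pairs in ten; and the bromo member keeps the lower reaction energy from B3LYP-D3(BJ)/def2-SVP to B3LYP-D3(BJ)/def2-TZVP.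

How often such an estimate holds was counted on some computed cases of the class; for further cases it may hold less often.

On the same geometries the more reliable ωB97M-V/def2-TZVP gives reaction energies of -49.0 kcal/mol for the bromo member and -45.2 kcal/mol for the methyl member.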